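Which bonds have to be made and broken in `COC(=O)[CH:9]=[N+:3]=[N-:2].FC(F)(F)[N:1]=[CH2:4]>>COC(=O)[C@H:9]1[N:3]=[N:2][N:1](C(F)(F)F)[CH2:4]1`, and what barrier does this step have? As drawn, from left to right, this step is a 1,3-dipolar cycloaddition of a diazo compound to an imine.

C9-C4 and N2-N1 have to be made. No bond breaks outright: nothing leaves, and every atom of the two reactants stands in the product. C9-N3 drops to a single bond, and C4-N1 drops to a single bond. Between N3 and N2 the drawing has a double bond on both sides of the arrow.

In the diazo compound, C9 carries one hydrogen and the methyl ester group, attached through its carbonyl carbon, and is double-bonded to N3. N3 bears the formal positive charge and the terminal N2 the formal negative charge. C9, N3 and N2 make up the three-atom chain of the reaction. In the imine, C4 is a methylene end with two hydrogens, double-bonded to N1, and N1 carries the trifluoromethyl group, bound through its carbon. The two ends of the chain meet the two atoms of the imine: C9 meets the methylene carbon C4, and N2 meets N1, the nitrogen with the trifluoromethyl group. The pairing as drawn puts carbon on carbon and nitrogen on nitrogen.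

The product is a neutral ring of five atoms, with C9-C4 and N2-N1 as its new bonds and the formal charges gone. C9 now bears its hydrogen, the ester group, N3 and C4, and is drawn as a stereocentre. N1 now has three single bonds, to C4, to N2 and to the trifluoromethyl group.

On geometries from B3LYP-D3(BJ)/def2-SVP throughout: electronic energies in the gas phase, with barriers from the separated molecules. 18.0 kcal/mol at B3LYP/def2-SVP, 11.2 kcal/mol at B3LYP-D3(BJ)/def2-SVP: this step's barrier moves by -6.8 kcal/mol between the two. Among the 54 steps of its class computed alike the median move is -8.5 kcal/mol; between -10.2 kcal/mol and -6.6 kcal/mol lie eight of ten: this step lies inside that span. The barrier at B3LYP/def2-SVP with the class's median added came within 1.9 kcal/mol of the barrier at B3LYP-D3(BJ)/def2-SVP in eight of ten or more of these steps: allow for as much on a next step of the class. For this step the sum is 9.5 kcal/mol and the barrier at B3LYP-D3(BJ)/def2-SVP 11.2 kcal/mol: 1.7 kcal/mol apart, within the allowance; taken as it is, the barrier at B3LYP/def2-SVP misses that at B3LYP-D3(BJ)/def2-SVP by 6.8 kcal/mol; this step is itself among the 54 steps counted.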